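A: What does the barrier of `CC/[C:1]([CH3:5])=[CH:4]/[CH:3]=[O:7]>>CC[C:1](=[CH2:5])/[CH:4]=[CH:3]\[OH:7]` do when the ethyl group on C1 gives way to a 3-methoxyphenyl group, as in `COc1cccc(/[C:1]([CH3:5])=[CH:4]/[CH:3]=[O:7])c1>>COc1cccc([C:1](=[CH2:5])/[CH:4]=[CH:3]\[OH:7])c1`?

B: Read the drawing with me first. Which atoms take part?

A: H5 travels from C5 to O7. H5-C5 breaks and H5-O7 forms in the same step. The chain between them runs C5, C1, C4, C3, O7, and its drawn double bonds shift: C5-C1 rises to a double bond, C1-C4 drops to a single bond, C4-C3 rises to a double bond, C3-O7 drops to a single bond.

B: And the group that varies?

A: It stands on C1, an atom that is bonded directly to C5, the carbon that loses H5. O7 lies beyond C4 and C3. The 3-methoxyphenyl group is a six-membered ring with a methoxy group on it; the ethyl group is a plain two-carbon chain.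

B: That leaves three open questions. Does the barrier answer to this change? Does H5-C5, the bond beside the change, stand anywhere different from H5-O7 at the saddle point? Where does each member end?

A: Take the energies now. The level here is ωB97M-V/def2-TZVP//B3LYP-D3(BJ)/def2-SVP in the gas phase and the kind of energy electronic energy, save where another is named; a barrier is measured from the reactant at its lowest located minimum. From the ethyl member to the 3-methoxyphenyl member the barrier in electronic energy above the reactant at its lowest located minimum at ωB97M-V/def2-TZVP//B3LYP-D3(BJ)/def2-SVP in the gas phase goes down by 1.9 kcal/mol, from 30.2 kcal/mol to 28.3 kcal/mol.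

B: Now the saddle points. The group stands on C1, beside C5. The bond to ask about is H5-C5, then H5-O7. How far has each come in the ethyl member?

A: Bond orders are Wiberg bond orders in the IAO basis and charges are IAO charges, at B3LYP-D3(BJ)/def2-SVP. H5-C5 and H5-O7 are about equally far along at the transition state of the ethyl member.

B: And with the ring on C1?

A: H5-C5 and H5-O7 are about equally far along at the transition state of the 3-methoxyphenyl member.

B: Where does each saddle point stand on the path from reactant to product?

A: The transition state is central in both members.

B: H5 is the atom in transit. What of its charge, the charges on C5 and O7, and the shares of bond change?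

A: The two members are about the same in the share of its change in bond order that H5-O7 has made, the share of its change in bond order that H5-C5 has made, the charge on H5, the charge on C5 and the charge on O7, all at the transition state.

B: On to the end of the path. The products are `[CH2:5]=[C:1](/[CH:4]=[CH:3]\[OH:7])CC` and `[CH2:5]=[C:1](/[CH:4]=[CH:3]\[OH:7])c1cccc(OC)c1`, each with the former H5 on O7. How do the two end points compare?

A: The reaction energy in electronic energy between the reactant and the product, each at its lowest located minimum at ωB97M-V/def2-TZVP//B3LYP-D3(BJ)/def2-SVP in the gas phase for the ethyl member, 9.3 kcal/mol, is higher than that for the 3-methoxyphenyl member, 6.9 kcal/mol.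

B: Is there a second pair of barriers to set beside the first?

A: There is: the barrier in electronic energy above the reactant at its lowest located minimum at B3LYP-D3(BJ)/def2-SVP in the gas phase for the 3-methoxyphenyl member, 26.5 kcal/mol, is lower than that for the ethyl member, 27.8 kcal/mol.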